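`c12c(cc(oc2c2[C@@H]3[C@H](COc2cc1)C[O:3][c:1]1c3c(C)[n:6][n:2]1-[c:8]1[c:4]([Cl:7])ccc[cH:5]1)=O)C`

We start at the board with a benzene ring that carries a methyl-bearing lactone ring along one edge and an oxygen-containing ring along another. That second ring shares a bond with a further oxygen-containing ring, which in turn shares a bond with a pyrazole, and pyrazole atom N2 holds a chlorophenyl ring by the single bond N2-C8. We write it out: `c12c(cc(oc2c2[C@@H]3[C@H](COc2cc1)C[O:3][c:1]1c3c(C)[n:6][n:2]1-[c:8]1[c:4]([Cl:7])ccc[cH:5]1)=O)C`. The moving part is N2-C8. The step is the passage of two linked aromatic rings through one plane. Next to the axis, N6 is bare, C1 belongs to a fused ring, C5 bears a hydrogen and C4 bears a chlorine. The neural network potential OrbMol v2 yielded both geometries and energies.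

The forecaster looked at the passage in which the chlorine on C4 swings past N6 and H5 on C5 swings past O3, and judged it the easy way through, for the chlorine there met only a lone pair and not a substituent. The opposite passage, it was thought, would press chlorine against O3 and cost far more. Still, the forecaster saw a real penalty in the flat form, with chlorine and the lone pair of N6 pushed together and the angles at C8 and N2 splaying. The contact of H5 with O3 was taken as mild, perhaps faintly attractive. Regained conjugation between the two rings was counted as offsetting part of the cost, and the rigid frame was seen to hold O3 in place while the aryl ring could still splay outward. At the start, the chlorine and the oxygen on C1 were expected to hold the rings well twisted, with chlorine lying away from O3. From all this the forecaster settled on a modest barrier.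

Now we read the calculation, geometry first. At the top C1 faces C5 and N6 faces C4. The torsion C1-N2-C8-C4 measures 180° at the top. At the outset the twist of one ring against the other is about 60°, at the top 0°, at the finish about 55°. For the twist at the start the guess, 60°, equals what was computed. The potential approximates ωB97M-V in def2-TZVPD. At the top N2-C8 reads 1.42 Å; it is 1.41 Å at the outset and 1.41 Å at the finish. The angle C1-N2-C8 is 128° at the outset, 130° at the top and 128° at the finish. We look next at the two edges of the passing ring. Where C1 passes C5, the nearest approach is O3···H5 at 2.04 Å. Where N6 passes C4, N6···Cl7 closes to 2.84 Å at the top. We turn from geometry to energy. Values are gas-phase electronic energy, counted from the first minimum. The path takes a climb of 8.9 kcal/mol to the saddle point. The barrier rests on one starting conformer. The forecast of 5.5 kcal/mol for the barrier proved 3.4 kcal/mol too low. The end lies at 0.3 kcal/mol against the start, which counts as level. The passage with C1 facing C4 was not computed.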